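Bonds to make and break, read off `O=[C:6]1[CH:3]=[C:7](C(F)(F)F)[C@@H:5]1C(F)F>>O=[C:6]=[CH:3]/[C:7](C(F)(F)F)=[CH:5]\C(F)F`: C6-C5 breaks, C6-C3 rises to a double bond, C7-C5 rises to a double bond, and C3-C7 drops to a single bond. The step drawn here, read from left to right, is an electrocyclic ring opening of a cyclobutenone to a vinylketene. The left side, `O=[C:6]1[CH:3]=[C:7](C(F)(F)F)[C@@H:5]1C(F)F`, is a four-membered all-carbon ring. Its ring atoms run C6, C3, C7, C5, and C5 is bonded back to C6. C6 is the ring carbonyl carbon, doubly bound to its oxygen. C3 carries one hydrogen and is doubly bound to C7, which carries the trifluoromethyl group. C5 is a drawn stereocentre with one hydrogen and the difluoromethyl group. The right side, `O=[C:6]=[CH:3]/[C:7](=[CH:5]\C(F)F)C(F)(F)F`, is an open chain running from the oxygen through C6, C3 and C7 to C5, and on to the difluoromethyl carbon. C6 is the ketene carbon, with two double bonds, one to oxygen and one to C3. C7 is an alkene carbon bearing the trifluoromethyl group. C5, a stereocentre on the left, is here an alkene carbon bearing one hydrogen and the difluoromethyl group. Each reaction energy is taken between the minima at the two ends of the path; one set of geometries, optimised at B3LYP-D3(BJ)/def2-SVP, serves both levels; all energies are electronic energies in the gas phase. For this step the calculation gives a reaction energy of -4.8 kcal/mol at B3LYP-D3(BJ)/def2-SVP and of -7.7 kcal/mol at B3LYP-D3(BJ)/def2-TZVP: the reaction energy shifts by -2.9 kcal/mol. Among the 127 steps counted for this class, the median shift is -1.7 kcal/mol, with eight of ten between -2.2 kcal/mol and -1.0 kcal/mol; this step is among those counted and lies under that span. For a further step of this class, its reaction energy at B3LYP-D3(BJ)/def2-SVP less 1.7 kcal/mol stands for the one at B3LYP-D3(BJ)/def2-TZVP, allowing 0.7 kcal/mol, as far as that span reaches from the median; that margin is on the change of level alone. Applied to this step, the rule turns -4.8 kcal/mol into -6.5 kcal/mol (less 1.7 kcal/mol); the calculation at B3LYP-D3(BJ)/def2-TZVP has -7.7 kcal/mol, 1.2 kcal/mol away, outside the margin.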